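Look at what sits on and next to the reacting atoms in `CS[C@]1(C)C[C@H:1]2[N:7]=[N:6][C@@H:8]1[CH:3]=[N:9]2>>CS[C@]1(C)C[CH:1]=[N:9][CH:3]=[CH:8]1.[N:6]#[N:7]`. C8 carries one hydrogen and is bonded to a quaternary carbon, and that carbon holds a methyl group and a methylthio group. C1 carries one hydrogen as well, and a methylene group links it to the same quaternary carbon. C3 has one hydrogen and no other substituent. So the methyl and methylthio groups sit on a neighbour of C8, and neither stands on a labelled atom.

The starting material is a cage. C1 and C8 are its two bridgeheads, and three two-atom bridges link them: N7 and N6 with their nitrogen-nitrogen double bond, N9 and C3 with their carbon-nitrogen double bond, and the methylene group with the quaternary carbon. C1 thus bears two nitrogens, N7 and N9, and C8 bears one, N6.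

Now read the two sides of the arrow. The nitrogen bridge leaves as `[N:6]#[N:7]`, and the rest stays as `CS[C@@]1(C)[CH:8]=[CH:3][N:9]=[CH:1]C1`. That takes two broken bonds, C8-N6 and N7-C1. Both are single bonds to a bridgehead, and no new bond between separate atoms appears anywhere in the drawing. What is left is a six-membered ring made of C1, N9, C3, C8, the quaternary carbon and the methylene group. The double bonds have to be redrawn in it: C8-C3 rises to a double bond, C1-N9 rises to a double bond and N9-C3 drops to a single bond. N6-N7, the double bond of the bridge, ends as the triple bond of the departing nitrogen molecule. The quaternary carbon keeps all four of its bonds, and the methyl and methylthio groups go along unchanged. The question for the calculation is how high the pass is on the way out of the cage.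

No structure was relaxed in a solvent: each number there rests on single points at the gas-phase geometries and is set against the gas phase; energies are electronic, at B3LYP-D3(BJ)/def2-SVP, the barrier counted from the minimum at the reactant end of the path; 0.5 kcal/mol or less counts as about the same. The calculation gives this step a barrier of 6.4 kcal/mol in the gas phase. With the conductor-like model, acetonitrile raises the barrier by 1.5 kcal/mol; toluene raises it by 0.9 kcal/mol. With SMD, acetonitrile raises the barrier by 2.0 kcal/mol; toluene raises it by 1.0 kcal/mol. Which of the two continuum models is used, the conductor-like one or SMD, moves the barrier by no more than 0.5 kcal/mol for either solvent. By charge is meant the IAO charge. The labelled atoms as drawn are the bridgeheads C1 and C8, the bridge nitrogens N6 and N7, and N9 and C3 of the carbon-nitrogen double bond; at them C8-N6 and N7-C1 break, N6-N7 becomes a triple bond, C8-C3 and C1-N9 rise to double bonds, and N9-C3 drops to a single bond. Signs aside, the labelled atoms bear about as much charge at the transition state as at the reactant end of the path. Of every 100 steps computed alike whose labelled atoms bear about as much charge, signs aside, at the transition state, acetonitrile in the conductor-like model lowers the barrier in 51, leaves it about the same in 33 and raises it in 16: this step is one of the 16 with the higher barrier; in SMD acetonitrile raises this step's barrier.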